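The first thought on seeing `C=C(C)[C:6](C)([OH:9])[O:4][CH2:2]C>>C=C(C)[C:6](C)=[O:4].C[CH2:2][OH:9]` goes to the ethyl group: it leaves one oxygen and arrives on the other. The reactant carries a hydroxyl group and an ethoxy group on C6, next to a methyl group and a vinyl carbon that bears its own methyl group. On the product side C6 keeps both of its carbon neighbours, O4 stays on C6 as the carbonyl oxygen, and O9 ends up on C2 in the alcohol. In the same step C2-O9 forms, C2-O4 breaks, O9-C6 breaks and C6-O4 gains double-bond character, and at the transition state the atoms C2, O4, C6 and O9 form a ring of four atoms.

The forecaster judged this to be an alkyl shift between two oxygens, not a proton shift. The forecaster reasoned that a shift through four centers would be intrinsically costly. The migrating carbon would have to bond partly to both oxygens at once, with its substituents splayed into a near-planar arrangement as in a substitution at carbon. The two oxygens would have to sit on the same side of C2 at an acute ring angle. The forecaster thought O4 a poor leaving group because it would stay attached to C6 and would take on carbonyl character only as the event proceeded. It reasoned that O9 would attack only as a neutral hydroxyl. The forecaster assumed that the vinyl group and the methyl group on C6 would give the forming ketone some stabilization. The forecaster concluded that the four-atom ring would set the barrier more than the energy of the overall reaction would.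

At the transition state C2 should sit roughly midway between the two oxygens. Both partial bonds were expected to be long and of comparable length. The forecaster expected the bond to O4 to be slightly shorter than the bond to O9 because the loss of O9-C6 and the growth of carbonyl character on O4 would lag. It judged that both carbon-oxygen distances would stretch by a similar amount from their equilibrium values, and that the transition state should be best described as central.

The calculation takes up these questions in turn. It locates a saddle point with a single imaginary frequency of 556i cm-1, and the path has a single stage. How high is this step? Barriers are counted from the minimum at the reactant end of the path; unless something else is named they are given in electronic energy, in the gas phase, at ωB97M-V/def2-TZVP//B3LYP-D3(BJ)/def2-SVP. The four-atom shift carries a barrier in electronic energy above the minimum at the reactant end of the path at ωB97M-V/def2-TZVP//B3LYP-D3(BJ)/def2-SVP in the gas phase that comes to 76.8 kcal/mol. The blind forecast of 50.0 kcal/mol for the barrier in electronic energy above the minimum at the reactant end of the path at ωB97M-V/def2-TZVP//B3LYP-D3(BJ)/def2-SVP in the gas phase was 26.8 kcal/mol too low. The two ends of the path are separated by a 5.0 kcal/mol reaction energy in electronic energy between the minima at the two ends of the path at ωB97M-V/def2-TZVP//B3LYP-D3(BJ)/def2-SVP in the gas phase.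

The geometry of the ring comes next. The alcohol product holds a C2-O9 distance of 1.42 Å at the product end of the path, and the saddle point has a C2-O9 distance of 2.08 Å at the transition state. The forecast of 2.05 Å for C2-O9 was 0.03 Å too short, which counts as a hit. The bond to the departing ethyl carbon starts from a C2-O4 distance of 1.42 Å at the reactant end of the path and stands at a C2-O4 distance of 2.23 Å at the transition state. The forecast of 1.97 Å for C2-O4 was 0.26 Å too short. Side by side, C2-O9 at the transition state, 2.08 Å, is shorter than C2-O4, 2.23 Å. The forecast that the bond to O4 would be the shorter of the two does not hold. The remaining breaking bond has an O9-C6 distance of 1.41 Å at the reactant end of the path and then an O9-C6 distance of 1.54 Å at the transition state. In the motion across the saddle point, of the stretching of the three forming and breaking bonds in the imaginary mode, C2-O9 makes up 54%.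

How far has each bond come? By bond order is meant the Wiberg bond order in the IAO basis, by charge the IAO charge, at B3LYP-D3(BJ)/def2-SVP. The saddle point has a C2-O9 bond order of 0.39 at the transition state and a C2-O4 bond order of 0.34, with an O9-C6 bond order of 0.72 and a C6-O4 bond order of 1.23. On the two oxygens the calculation has O4 with a charge of -0.41 e at the reactant end of the path and O4 with a charge of -0.62 e at the transition state. The hydroxyl oxygen has O9 with a charge of -0.54 e at the reactant end of the path and O9 with a charge of -0.48 e at the transition state. C2-O9 has made 40% of its change in bond order, and C2-O4 has made 64% of its change in bond order. O9-C6 has made 24% of its change in bond order. At the transition state, C2-O4 is further along than C2-O9, and at the transition state, O9-C6 is less advanced than C2-O4. Of the two breaking bonds, along the path C2-O4 changes before O9-C6. The three forming and breaking bonds have made 43% of their change in bond order on average at the transition state. As to the position of the saddle point on the path, the blind forecast that the transition state would be central holds: the saddle point is central.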